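`Fc1c(F)c(F)c([N:8]=[N+:6]=[N-:9])c(F)c1F.CS(=O)(=O)[C:4](C)=[CH2:5]`

The ring to look at holds N8, N6, N9, C5 and C4, the five reacting atoms at the saddle point of `Fc1c(F)c(F)c([N:8]=[N+:6]=[N-:9])c(F)c1F.CS(=O)(=O)[C:4](C)=[CH2:5]>>CS(=O)(=O)[C@:4]1(C)[N:8](c2c(F)c(F)c(F)c(F)c2F)[N:6]=[N:9][CH2:5]1`. The step drawn here, read from left to right, is a 1,3-dipolar cycloaddition of an azide to an alkene. In the azide, N8 carries the pentafluorophenyl ring, N6 is the middle nitrogen and N9 is the end nitrogen. On the alkene, C4 carries a methyl group and a methylsulfonyl group, and C5 is a methylene end. Two new bonds form, N8-C4 and N9-C5. The carbon-carbon double bond C4-C5 drops to a single bond, and N8-N6 drops to a single bond as well.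

The saddle point and the minima on both sides were optimised at B3LYP-D3(BJ)/def2-SVP. Every other level here is a single point on those same structures. As someone who makes molecules, I want plain answers from this. How high is the barrier at each level? How far apart do the levels put it? What does the reaction energy come to?

A word on the counting comes first. Unless something else is named, barriers are counted from the separated molecules and given in electronic energy, in the gas phase, at B3LYP-D3(BJ)/def2-SVP.

Now the shifts, one level at a time, with the two levels that carry the name of the geometry's functional coming first and the other two functionals next. To begin with, from B3LYP-D3(BJ)/def2-SVP to B3LYP/6-31G(d)//B3LYP-D3(BJ)/def2-SVP the barrier, counted from the separated molecules, rises by 12.5 kcal/mol (this shift includes the effect of dropping the dispersion correction); both barriers are in electronic energy in the gas phase. Keeping that functional name and changing the basis set, from B3LYP-D3(BJ)/def2-SVP to B3LYP-D3(BJ)/def2-TZVP//B3LYP-D3(BJ)/def2-SVP the barrier, counted from the separated molecules, rises by 7.3 kcal/mol; both barriers are in electronic energy in the gas phase. With a different functional in place, from B3LYP-D3(BJ)/def2-SVP to PBE0-D3(BJ)/def2-TZVP//B3LYP-D3(BJ)/def2-SVP the barrier, counted from the separated molecules, rises by 6.8 kcal/mol; both barriers are in electronic energy in the gas phase. For the remaining level, from B3LYP-D3(BJ)/def2-SVP to ωB97X-D/def2-TZVP//B3LYP-D3(BJ)/def2-SVP the barrier, counted from the separated molecules, rises by 13.0 kcal/mol; both barriers are in electronic energy in the gas phase.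

Then the barriers themselves, in that same order. The starting point is the geometry's own level, with a barrier of 5.1 kcal/mol in electronic energy above the separated molecules at B3LYP-D3(BJ)/def2-SVP in the gas phase. The first single point comes out with a barrier of 17.6 kcal/mol in electronic energy above the separated molecules at B3LYP/6-31G(d)//B3LYP-D3(BJ)/def2-SVP in the gas phase. Next stands a barrier of 12.4 kcal/mol in electronic energy above the separated molecules at B3LYP-D3(BJ)/def2-TZVP//B3LYP-D3(BJ)/def2-SVP in the gas phase. The third single point gives a barrier of 11.9 kcal/mol in electronic energy above the separated molecules at PBE0-D3(BJ)/def2-TZVP//B3LYP-D3(BJ)/def2-SVP in the gas phase. The fourth gives a barrier of 18.1 kcal/mol in electronic energy above the separated molecules at ωB97X-D/def2-TZVP//B3LYP-D3(BJ)/def2-SVP in the gas phase.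

That leaves the other end of the step, the ring product `C[C@:4]1(S(C)(=O)=O)[CH2:5][N:9]=[N:6][N:8]1c1c(F)c(F)c(F)c(F)c1F`, with C4 now bonded to N8 and C5 bonded to N9. The geometry's own level has a reaction energy of -32.7 kcal/mol in electronic energy between the separate, relaxed molecules of the two sides at B3LYP-D3(BJ)/def2-SVP in the gas phase. Taking the levels in the same order, the calculation has a reaction energy of -20.8 kcal/mol in electronic energy between the separate, relaxed molecules of the two sides at B3LYP/6-31G(d)//B3LYP-D3(BJ)/def2-SVP in the gas phase. Next stands a reaction energy of -22.2 kcal/mol in electronic energy between the separate, relaxed molecules of the two sides at B3LYP-D3(BJ)/def2-TZVP//B3LYP-D3(BJ)/def2-SVP in the gas phase. The third single point gives a reaction energy of -29.9 kcal/mol in electronic energy between the separate, relaxed molecules of the two sides at PBE0-D3(BJ)/def2-TZVP//B3LYP-D3(BJ)/def2-SVP in the gas phase. The fourth gives a reaction energy of -28.0 kcal/mol in electronic energy between the separate, relaxed molecules of the two sides at ωB97X-D/def2-TZVP//B3LYP-D3(BJ)/def2-SVP in the gas phase.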